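In `O=[C:1]=[CH:9]F.CO[C:4](OC)=[CH2:2]>>CO[C:4]1(OC)[C:1](=O)[C@@H:9](F)[CH2:2]1`, the bonds that have to be made are C9-C2 and C1-C4. The step drawn here, read from left to right, is a [2+2] cycloaddition of a ketene with an alkene to a cyclobutanone.

The left side holds two molecules. `O=[C:1]=[CH:9]F` is a ketene: its carbon C1 has a double bond to oxygen and a double bond to C9, and C9 bears one fluorine and one hydrogen. `[CH2:2]=[C:4](OC)OC` is an alkene with a methylene end, C2, joined by a double bond to C4, which bears two methoxy groups. The right side holds one molecule, the cyclobutanone `CO[C:4]1(OC)[CH2:2][C@H:9](F)[C:1]1=O`, whose four-membered ring consists of C1, C9, C2 and C4. C9-C2 is a new bond, joining the fluorine-bearing carbon to the methylene carbon. C1-C4 is a new bond, joining the carbonyl carbon to the carbon with the methoxy groups. C9-C1 drops to a single bond, and C4-C2 drops to a single bond. The product is drawn with one defined configuration at C9.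

Reaction energies are differences between the separate, relaxed molecules of the two sides; the comparison is of electronic energies in the gas phase; the geometries come from B3LYP-D3(BJ)/def2-SVP and stay the same at both levels. At M06-2X/def2-TZVP this step's reaction energy is -34.7 kcal/mol; at ωB97M-V/def2-TZVP it is -37.5 kcal/mol; the shift is -2.8 kcal/mol. Among the 85 steps counted for this class, the shift has its median at -2.9 kcal/mol; -3.6 kcal/mol to -2.5 kcal/mol holds eight of ten; this step, one of those counted, lies inside that span. For a further step in this class, the class's rule gives its reaction energy at ωB97M-V/def2-TZVP as the one at M06-2X/def2-TZVP less 2.9 kcal/mol, usually to within 0.7 kcal/mol, as far as that span reaches from the median; the margin tells how well the one level can stand in for the other in this class, not how accurate either is. This step by the rule: -34.7 kcal/mol less 2.9 kcal/mol comes to -37.6 kcal/mol; the calculation at ωB97M-V/def2-TZVP has -37.5 kcal/mol; the difference, 0.1 kcal/mol, is inside the margin.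

How often such an estimate holds was counted on some computed cases of the class; for further cases it may hold less often.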